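Before anything else, read the groups around the reacting atoms off this drawing: `Clc1ccccc1[C:5]([CH:7]=[C:4]=[O:6])=[O:3].C1C[C:10](=[O:1])C1>>Clc1ccccc1[C:5]1=[CH:7][C:4](=[O:6])[O:1][C:10]2(CCC2)[O:3]1`. As drawn, from left to right, this step is a [4+2] cycloaddition of an alpha-oxoketene with a carbonyl compound to a 1,3-dioxin-4-one.

What sits on C5 in the alpha-oxoketene? You find a benzene ring with a chlorine on the ring carbon next to the point of attachment, a double bond to O3, and a single bond to C7. C7 carries one hydrogen besides its links to C5 and C4. C4 is the ketene carbon, with double bonds to C7 and to O6.

And the other partner? It is cyclobutanone, a four-membered carbon ring with one ketone group. Its carbonyl carbon C10 carries O1 and two ring methylene groups.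

What does each molecule bring to the new ring? The oxoketene brings the chain O3, C5, C7 and C4, and the ketone brings C10 and O1.

Which bonds change? You can read them from the labels. Two bonds form: O3-C10 forms, and C4-O1 forms. Along the chain, O3-C5 drops to a single bond, C5-C7 rises to a double bond, and C7-C4 drops to a single bond. In the ketone, C10-O1 drops to a single bond.

What is new in the product? It has a six-membered ring with two oxygens in it, closed by the two new carbon-oxygen bonds. C10 now bears O1 and O3. It is the spiro atom of the product, shared with the cyclobutane ring. C4 now bears O6 and O1, and the chlorinated benzene ring stays on C5.

Gas phase, electronic energies, barriers from the complex of the two partners; the geometries come from B3LYP-D3(BJ)/def2-SVP. From the separated molecules this step's barrier at B3LYP/def2-SVP reads 4.6 kcal/mol; they first bind to a complex 2.9 kcal/mol below them, and from that complex the barriers here are counted. The depth of the complex is no sharp number here: in a double-zeta basis close partners borrow each other's basis functions, and that lowers both the complex and the transition state by a few kcal/mol against the separated molecules. Between B3LYP/def2-SVP and B3LYP-D3(BJ)/def2-SVP this step's barrier moves by -0.2 kcal/mol: from 7.5 kcal/mol to 7.3 kcal/mol. Eight of ten of the 248 steps of its class computed alike show a move between -1.7 kcal/mol and +1.4 kcal/mol, with a median of -0.7 kcal/mol: this step lies inside that span. The barrier at B3LYP/def2-SVP with the class's median added came within 2.1 kcal/mol of the barrier at B3LYP-D3(BJ)/def2-SVP in eight of ten or more of these steps: allow for as much on a next step of the class. For this step the sum is 6.8 kcal/mol and the barrier at B3LYP-D3(BJ)/def2-SVP 7.3 kcal/mol: 0.5 kcal/mol apart, within the allowance; without the median added the miss is 0.2 kcal/mol; this step is itself among the 248 steps counted.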